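`Fc1cccc([N+:4]([BH3-:1])=[CH2:9])c1>>Fc1cccc([N:4]([BH2:1])[CH3:9])c1`

`COc1ccc([N+:4]([BH3-:1])=[CH2:9])cc1>>COc1ccc([N:4]([BH2:1])[CH3:9])cc1`

Taken from left to right as drawn, the one reaction is a hydride shift from boron to carbon in the Lewis adduct of a borane and an imine and so is the other.

The single change between the two structures is the aryl group on N4: a 3-fluorophenyl ring in the 3-fluorophenyl member, a 4-methoxyphenyl ring in the 4-methoxyphenyl member. On the left-hand side of each reaction, N4 bears that ring and a formal positive charge; it is double-bonded to the methylene carbon C9 and single-bonded to B1, a boron with three hydrogens, H1 among them, and a formal negative charge. On the right-hand side both formal charges are gone: B1 holds two hydrogens, and C9 is a methyl carbon with the former H1 as its third hydrogen. The new bond is H1-C9. B1-H1 breaks, and C9-N4 drops to a single bond. The aryl ring stands directly on N4, an atom whose bonds change, on both sides of each reaction. The substituent on that ring stands further off: in the 3-fluorophenyl member the fluorine sits on a ring carbon meta to the carbon bonded to N4, and in the 4-methoxyphenyl member the methoxy group sits on the ring carbon para to it.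

Which member has the lower, that is the more negative, reaction energy is said only for differences above 1.0 kcal/mol; gas phase and electronic energy are common to the four reaction energies; both reaction energies are defined alike: the difference between the reactant and the product, each at its lowest located minimum, with the left-hand side subtracted; the same structures, those optimised at B3LYP-D3(BJ)/def2-SVP, are used at both levels.

For the reaction energy at B3LYP/def2-SVP the calculation returns -33.0 kcal/mol for the 3-fluorophenyl member and -30.6 kcal/mol for the 4-methoxyphenyl member: the 3-fluorophenyl member is lower in reaction energy by 2.4 kcal/mol.

The 3-fluorophenyl member has a reaction energy of -32.8 kcal/mol at B3LYP-D3(BJ)/def2-SVP, the 4-methoxyphenyl member one of -30.4 kcal/mol; the two differ by 2.4 kcal/mol, with the 3-fluorophenyl member the lower.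

On paper, the 4-methoxyphenyl member's reaction forwards and the 3-fluorophenyl member's backwards add up to an exchange, whose energy is the 4-methoxyphenyl member's reaction energy less the 3-fluorophenyl member's.

The 3-fluorophenyl member's reaction energy shifts by +0.2 kcal/mol between B3LYP/def2-SVP and B3LYP-D3(BJ)/def2-SVP; the 4-methoxyphenyl member's shifts by +0.2 kcal/mol: the difference stays at +2.4 kcal/mol, the same to the tenth.

For this class the count runs over 115 pairs, which draw on 80 reactions: one reaction energy shifts by 0.4 kcal/mol and a pair's difference by 0.3 kcal/mol (median sizes); in eight pairs out of ten the difference changes by 0.6 kcal/mol at most; 78 pairs can be ranked at B3LYP/def2-SVP, and at B3LYP-D3(BJ)/def2-SVP the ranking is unchanged in 73, reversed in none and lost, as too close, in 5; this pair is part of that count.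

Looking ahead to the next pair of this class, carry the difference at B3LYP/def2-SVP over unchanged; eight times out of ten the difference at B3LYP-D3(BJ)/def2-SVP lies within 0.6 kcal/mol of that; the lower member stays the lower in 73 of 78 pairs that can be ranked; one reaction energy alone shifts by 0.4 kcal/mol in the median, more than the 0.3 kcal/mol of a difference but short of double; whether either level is right in itself, these counts do not say.

In this pair the difference is the same to the tenth at both settings, within the rule's 0.6 kcal/mol; and the 3-fluorophenyl member keeps the lower reaction energy from B3LYP/def2-SVP to B3LYP-D3(BJ)/def2-SVP.

How often such an estimate holds was counted on some computed cases of the class; for further cases it may hold less often.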